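Which bonds change in the step `CC(=O)c1cn[nH:5][c:1](=[O:6])c1.[OH2:8]>>CC(=O)c1cn[n:5][c:1]([OH:6])c1.[OH2:8]`, what does its transition state look like, and how high is its barrier?

The ring on the left is six-membered, with two adjacent nitrogens and an acetyl group on one ring carbon. Partner A is `CC(=O)c1cn[nH:5][c:1](=[O:6])c1`, which bears C1, N5, O6 and H5, and partner B is `[OH2:8]`, which bears O8 and H8. In partner A, N5 carries H5 and is bonded to the second ring nitrogen and to C1. C1 carries the carbonyl oxygen O6, and its other ring neighbour is a carbon bearing only hydrogen, which links it to the carbon with the acetyl group. In partner B, O8 carries H8 and one further hydrogen, which stays on O8 in the drawing.

As drawn, from left to right, this step is a tautomerisation by a 1,3-proton shift over one relay molecule.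

Comparing the two sides of the drawing, H5 moves from N5 to O8, and H8 moves from O8 to O6. Two bonds form, H5-O8 and O6-H8, and two break, H5-N5 and O8-H8. C1-O6 drops to a single bond. The ring of the product carries a hydroxyl group on C1, and N5 is left with no hydrogen. Three questions are open. Does the path pass through an intermediate, with one hydrogen moved while the other waits? Which partner gives up electrons? What does it cost to bend each partner into shape?

The two bonds that break start out with H5-N5 at 1.03 Å at the reactant end of the path and O8-H8 at 0.98 Å. The optimised saddle point has lengths of 1.14 Å for H5-O8 and 1.31 Å for O6-H8 and 1.40 Å for H5-N5 and 1.15 Å for O8-H8 at the transition state. The path has a single stage, and the transition state is central.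

For the progress of each bond, charges are IAO charges and bond orders are Wiberg bond orders in the IAO basis. Around H5, H5-N5 has made 62% of its change in bond order at the transition state, and H5-O8 has made 62% of its change in bond order. Around H8, O8-H8 has made 42% of its change in bond order, and O6-H8 has made 43% of its change in bond order. Setting the two breaking bonds side by side, at the transition state, H5-N5 is further along than O8-H8. For the hydrogen H8, along the path O6-H8 and O8-H8 change together. The whole step has a synchronicity of 0.87 at the transition state, and on average the four forming and breaking bonds stand at 52% of their change in bond order at the transition state.

Which partner gives up electrons? Partner B has given up 0.10 e of charge at the transition state, and partner A has taken up 0.10 e of charge at the transition state.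

Now the energies: the level here is B3LYP-D3(BJ)/ma-def2-SVP (with p functions on hydrogen) in a conductor-like polarizable continuum model of water and the kind of energy electronic energy, save where another is named; a barrier is measured from the separated molecules; the geometries were optimised in that medium too. What does the bending cost? The electronic distortion energy of partner A at B3LYP-D3(BJ)/ma-def2-SVP (with p functions on hydrogen) in a conductor-like polarizable continuum model of water, 41.8 kcal/mol, is larger than that of partner B, 13.7 kcal/mol. Against this cost stands an electronic interaction energy of -42.4 kcal/mol between the two distorted partners at the transition state at B3LYP-D3(BJ)/ma-def2-SVP (with p functions on hydrogen) in a conductor-like polarizable continuum model of water.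

How high is the step? The calculation gives a barrier in electronic energy above the separated molecules at B3LYP-D3(BJ)/ma-def2-SVP (with p functions on hydrogen) in a conductor-like polarizable continuum model of water that comes to 13.2 kcal/mol.

Where does the step end? It closes with a reaction energy of 10.3 kcal/mol in electronic energy between the separate, relaxed molecules of the two sides at B3LYP-D3(BJ)/ma-def2-SVP (with p functions on hydrogen) in a conductor-like polarizable continuum model of water.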